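In `COC(=O)c1ccc([CH2:5]/[CH:8]=[CH:4]\[CH:9]=[CH2:6])cc1>>COC(=O)c1ccc(/[CH:5]=[CH:8]/[CH:4]=[CH:9]\[CH3:6])cc1` one bond has to be made and one broken: H5-C6 forms and H5-C5 breaks. The step drawn here, read from left to right, is a [1,5]-sigmatropic hydrogen shift.

H5 starts on C5, the carbon joined to the six-membered ring that carries the ester group, and it ends on C6, the methylene end of the chain, which becomes a methyl group. Along the chain of C5, C8, C4, C9 and C6 the double bonds change places as drawn: C5-C8 rises to a double bond, C4-C9 rises to a double bond, C8-C4 drops to a single bond and C9-C6 drops to a single bond. The saddle point of this step and the minima on both sides were optimised at B3LYP-D3(BJ)/def2-SVP; every other level here is a single point on those geometries.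

Two questions are open for this one saddle point. How high is the barrier for carrying H5 from C5 to C6? And how far does that number differ from one level to the next?

The setting, unless another is named: electronic energy, B3LYP-D3(BJ)/def2-SVP, the gas phase, with a barrier measured from the reactant at its lowest located minimum.

The differences come first. Take the level that departs from the geometry's own in its basis set alone: from B3LYP-D3(BJ)/def2-SVP to B3LYP-D3(BJ)/def2-TZVP//B3LYP-D3(BJ)/def2-SVP the barrier, counted from the reactant at its lowest located minimum, rises by 1.6 kcal/mol; both barriers are in electronic energy in the gas phase. The next level keeps that basis set and takes another functional: from B3LYP-D3(BJ)/def2-SVP to PBE0-D3(BJ)/def2-TZVP//B3LYP-D3(BJ)/def2-SVP the barrier, counted from the reactant at its lowest located minimum, moves by 0.8 kcal/mol: the two values count as about the same; both barriers are in electronic energy in the gas phase. A third functional on that basis set comes next: from B3LYP-D3(BJ)/def2-SVP to ωB97M-V/def2-TZVP//B3LYP-D3(BJ)/def2-SVP the barrier, counted from the reactant at its lowest located minimum, rises by 4.5 kcal/mol; both barriers are in electronic energy in the gas phase. The last level has a functional and a basis set of its own: from B3LYP-D3(BJ)/def2-SVP to M06-2X/6-311+G(d,p)//B3LYP-D3(BJ)/def2-SVP the barrier, counted from the reactant at its lowest located minimum, rises by 3.7 kcal/mol; both barriers are in electronic energy in the gas phase.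

Now the barriers themselves, in the same sequence. For the passage of H5 from C5 to C6 the calculation finds a barrier that comes to 30.9 kcal/mol in electronic energy above the reactant at its lowest located minimum at B3LYP-D3(BJ)/def2-SVP in the gas phase. The first single point yields a barrier that comes to 32.5 kcal/mol in electronic energy above the reactant at its lowest located minimum at B3LYP-D3(BJ)/def2-TZVP//B3LYP-D3(BJ)/def2-SVP in the gas phase. The second yields a barrier that comes to 30.1 kcal/mol in electronic energy above the reactant at its lowest located minimum at PBE0-D3(BJ)/def2-TZVP//B3LYP-D3(BJ)/def2-SVP in the gas phase. The third brings a barrier that comes to 35.4 kcal/mol in electronic energy above the reactant at its lowest located minimum at ωB97M-V/def2-TZVP//B3LYP-D3(BJ)/def2-SVP in the gas phase. The fourth brings a barrier that comes to 34.6 kcal/mol in electronic energy above the reactant at its lowest located minimum at M06-2X/6-311+G(d,p)//B3LYP-D3(BJ)/def2-SVP in the gas phase.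

The two ends of the path remain, with H5 on C5 in one structure and on C6 in the other. How do the two minima stand to each other at each of these levels? Read from left to right, the step comes with a reaction energy that comes to -7.7 kcal/mol in electronic energy between the reactant and the product, each at its lowest located minimum at B3LYP-D3(BJ)/def2-SVP in the gas phase. The first single point yields a reaction energy that comes to -7.1 kcal/mol in electronic energy between the reactant and the product, each at its lowest located minimum at B3LYP-D3(BJ)/def2-TZVP//B3LYP-D3(BJ)/def2-SVP in the gas phase. The second yields a reaction energy that comes to -7.1 kcal/mol in electronic energy between the reactant and the product, each at its lowest located minimum at PBE0-D3(BJ)/def2-TZVP//B3LYP-D3(BJ)/def2-SVP in the gas phase. The third brings a reaction energy that comes to -4.7 kcal/mol in electronic energy between the reactant and the product, each at its lowest located minimum at ωB97M-V/def2-TZVP//B3LYP-D3(BJ)/def2-SVP in the gas phase. The fourth brings a reaction energy that comes to -5.1 kcal/mol in electronic energy between the reactant and the product, each at its lowest located minimum at M06-2X/6-311+G(d,p)//B3LYP-D3(BJ)/def2-SVP in the gas phase.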